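I start with the drawing. In `C#[C:4][CH:2]([C-:1]=[NH2+:6])C=C` the carbon C2 carries a hydrogen, a vinyl group, the alkynyl group through C4, and C1. C1 bears the formal negative charge and is double-bonded to N6, which bears the formal positive charge. The other member, `C#[C:4][C:2](N)([C-:1]=[NH2+:6])C=C`, has an amino group on C2 in that hydrogen's place. That is the one change.

What must happen? The alkynyl group moves across. C1-C4 forms and C2-C4 breaks. C1-N6 drops to a single bond and C1-C2 rises to a double bond. The hydrogen member ends as `C#[C:4]/[C:1]([NH2:6])=[CH:2]/C=C`, the amino member as `C#[C:4]/[C:1]([NH2:6])=[C:2](\N)C=C`. Three atoms, C1, C2 and C4, form a ring at the transition state, and a bond that changes lies outside it. C2 is an atom that loses a bond, so the change sits directly on a reacting atom. I note that and move on.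

What would one expect from the structures alone? The forecaster reasoned that a nitrogen lone pair close to the carbanion at C1 would raise the reactant by repulsion. That lone pair should also feed into the stretching C2-C4 bond and weaken it. At the product end it should conjugate with the new alkene, and a partly product-like transition state would inherit some of that. Against this the forecaster expected only a mild penalty for carbanion character at C2, which would be outweighed. The forecaster expected the amino member to have the lower barrier and guessed a size for the gap.

What follows is electronic energy at ωB97M-V/def2-TZVP on geometries from B3LYP-D3(BJ)/def2-SVP in the gas phase wherever nothing else is named, with each barrier counted from the minimum at the reactant end of the path. The blind forecast that the amino member would have the lower barrier holds: the barrier in electronic energy above the minimum at the reactant end of the path at ωB97M-V/def2-TZVP//B3LYP-D3(BJ)/def2-SVP in the gas phase for the hydrogen member, 33.7 kcal/mol, is higher than that for the amino member, 26.7 kcal/mol. On the size of the gap, the blind forecast of 3.0 kcal/mol for the gap by which the amino member would lie below the other, both barriers taken in electronic energy above the minimum at the reactant end of the path at ωB97M-V/def2-TZVP//B3LYP-D3(BJ)/def2-SVP in the gas phase, came out 4.0 kcal/mol too small. With amino in place of hydrogen on C2, the barrier in electronic energy above the minimum at the reactant end of the path at ωB97M-V/def2-TZVP//B3LYP-D3(BJ)/def2-SVP in the gas phase of the amino member lies 7.0 kcal/mol below that of the hydrogen member.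

I turn to the transition states. By bond order is meant the Wiberg bond order in the IAO basis, at B3LYP-D3(BJ)/def2-SVP. Which bond do I ask about now? The one at the changed atom, C2-C4. The two members are about the same in the C2-C4 distance and the mean share of their change in bond order that the two forming and breaking bonds have made, all at the transition state. Next comes C1-C4, at the other end of the moving carbon. C1-C4 at the transition state of the hydrogen member, 1.60 Å, is shorter than that bond at the transition state of the amino member, 1.67 Å.

Each member on its own now. C1-C4 at the transition state of the hydrogen member, 1.60 Å, and C2-C4, 1.58 Å, are about the same, and at the transition state of the hydrogen member, C1-C4 is further along than C2-C4. C2-C4 at the transition state of the amino member, 1.61 Å, is shorter than C1-C4, 1.67 Å, and C1-C4 is further along than C2-C4 at the transition state of the amino member.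

How evenly do the two bonds change? The synchronicity at the transition state of the hydrogen member, 0.60, is smaller than that at the transition state of the amino member, 0.72. Where on the path does the saddle point sit? The transition state is central in both members. Then where the step ends. The reaction energy in electronic energy between the minima at the two ends of the path at ωB97M-V/def2-TZVP//B3LYP-D3(BJ)/def2-SVP in the gas phase for the amino member, -41.3 kcal/mol, is lower than that for the hydrogen member, -38.9 kcal/mol.

Does the C1-C4 distance at the transition state go with the barrier here?

In this pair the lower barrier in electronic energy above the minimum at the reactant end of the path at ωB97M-V/def2-TZVP//B3LYP-D3(BJ)/def2-SVP in the gas phase goes with the longer C1-C4 distance at the transition state.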